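The bonds to be made and broken are read from the reaction as drawn, `C=CC[N+:1](=[CH2:2])[O-:7].O=[N+]([O-])[CH:8]=[CH2:9]>>C=CC[N:1]1[CH2:2][C@@H:8]([N+](=O)[O-])[CH2:9][O:7]1`. The step drawn here, read from left to right, is a 1,3-dipolar cycloaddition of a nitrone to an alkene. Two bonds form: C2-C8 and O7-C9. No bond breaks outright. C2-N1 drops to a single bond, and C8-C9 drops to a single bond. N1-O7 is drawn as a single bond on both sides of the arrow. The nitrone `C=CC[N+:1](=[CH2:2])[O-:7]` carries three groups on N1: an allyl group, the methylene carbon C2 joined by a double bond, and O7 joined by a single bond. As drawn, N1 bears a formal positive charge and O7 a formal negative charge. Besides N1, C2 bears only two hydrogens. The allyl group ends in a carbon-carbon double bond of its own, which stands unchanged on both sides of the arrow. The alkene `[CH2:9]=[CH:8][N+](=O)[O-]` is nitroethene, two carbons joined by a double bond. C8 bears the nitro group and one hydrogen, and C9 is an unsubstituted methylene end. The nitro group keeps its own formal charges as drawn, positive on nitrogen and negative on one oxygen. The labels fix the pairing of the ends: the carbon end of the nitrone, C2, meets the nitro-bearing carbon C8, and the oxygen end, O7, meets the methylene end C9. At the saddle point the reacting atoms form a ring of five atoms, and the shape of the transition state is exo. The product `C=CC[N:1]1[CH2:2][C@@H:8]([N+](=O)[O-])[CH2:9][O:7]1` holds a new saturated ring of five atoms, N1, C2, C8, C9 and O7, with the formal charges on N1 and O7 gone; the allyl group stays on N1, and the nitro group on C8, now a stereocentre with the configuration drawn. Barriers from the complex of the two partners, in electronic energy, in the gas phase, on geometries optimised at B3LYP-D3(BJ)/def2-SVP. At B3LYP-D3(BJ)/def2-SVP the saddle point lies 0.1 kcal/mol below the separated molecules and above the complex to which they first bind, 8.3 kcal/mol below them: the barriers here count from that complex. The depth of the complex is no sharp number here: in a double-zeta basis close partners borrow each other's basis functions, and that lowers both the complex and the transition state by a few kcal/mol against the separated molecules. Between B3LYP-D3(BJ)/def2-SVP and ωB97M-V/def2-TZVP this step's barrier moves by +2.2 kcal/mol: from 8.2 kcal/mol to 10.4 kcal/mol. Of its class 386 steps are computed alike: for them that move has a median of +2.8 kcal/mol, and eight of ten lie between +1.4 kcal/mol and +4.1 kcal/mol: this step lies inside that span. Add the class's median to a barrier at B3LYP-D3(BJ)/def2-SVP: in eight of ten or more of these steps the sum lay within 1.4 kcal/mol of the barrier at ωB97M-V/def2-TZVP; on a next step of the class allow for as much. For this step the sum is 11.0 kcal/mol and the barrier at ωB97M-V/def2-TZVP 10.4 kcal/mol: 0.6 kcal/mol apart, within the allowance; without the median added the miss is 2.2 kcal/mol; this step is itself among the 386 steps counted.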